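The dipole `[CH:7]#[N+:8][NH-:2]` is a chain of three heavy atoms: the carbon C7 bears one hydrogen, the central N8 carries the formal positive charge, and the terminal N2 bears one hydrogen and the formal negative charge. Its partner `[CH2:4]=[CH:9]C(=O)C(F)(F)F` has an unsubstituted methylene end, C4, and a carbon C9 that bears the carbonyl group; a trifluoromethyl group sits on the other side of that carbonyl. In `[CH:7]#[N+:8][NH-:2].O=C(C(F)(F)F)[CH:9]=[CH2:4]>>O=C(C(F)(F)F)[C@H:9]1[CH:7]=[N:8][NH:2][CH2:4]1` the bonds C7-C9 and N2-C4 form, C9-C4 drops to a single bond, C7-N8 drops to a double bond, and the product is a five-membered ring with the acyl group on C9.

From the structures the forecaster expected both new bonds to close in one step. The forecaster reasoned that an unsubstituted dipole of this type should be unusually reactive. It reasoned that the trifluoromethyl ketone would make the alkene a strong acceptor, so that the barrier should be low. The forecaster judged the orientation drawn to be the less natural pairing of the termini, which should add something to the barrier. For the reaction energy, the forecaster argued that two pi bonds would be traded for two sigma bonds in an unstrained ring, so that a large release of energy was expected.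

A convention is needed before any energy: barriers are counted from the separated molecules; unless something else is named they are given in electronic energy, in the gas phase, at ωB97M-V/def2-TZVP//B3LYP-D3(BJ)/def2-SVP. For this saddle point, whose reacting atoms form a ring of five atoms with the enone s-cis, the calculation finds a barrier in electronic energy above the separated molecules at ωB97M-V/def2-TZVP//B3LYP-D3(BJ)/def2-SVP in the gas phase that comes to 0.3 kcal/mol. On the height of the step, the blind forecast of 8.0 kcal/mol for the barrier in electronic energy above the separated molecules at ωB97M-V/def2-TZVP//B3LYP-D3(BJ)/def2-SVP in the gas phase came out 7.7 kcal/mol too high. Ring closure comes with a -65.4 kcal/mol reaction energy in electronic energy between the separate, relaxed molecules of the two sides at ωB97M-V/def2-TZVP//B3LYP-D3(BJ)/def2-SVP in the gas phase. The blind forecast of -57.0 kcal/mol for the reaction energy in electronic energy between the separate, relaxed molecules of the two sides at ωB97M-V/def2-TZVP//B3LYP-D3(BJ)/def2-SVP in the gas phase came out 8.4 kcal/mol too high.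

The same saddle point carries other numbers once the kind of energy is changed. With zero-point energy it has a barrier in electronic energy with zero-point energy above the separated molecules at ωB97M-V/def2-TZVP//B3LYP-D3(BJ)/def2-SVP in the gas phase that comes to 2.1 kcal/mol. The enthalpy of activation is the difference in enthalpy between the transition state and its reference, that is, the electronic energy with zero-point and thermal terms included. Here it is a barrier in enthalpy above the separated molecules at ωB97M-V/def2-TZVP//B3LYP-D3(BJ)/def2-SVP in the gas phase that comes to 1.2 kcal/mol. The next kind is the free energy, with a barrier in free energy (harmonic, 1 atm) above the separated molecules at ωB97M-V/def2-TZVP//B3LYP-D3(BJ)/def2-SVP in the gas phase that comes to 13.9 kcal/mol. Treating the low modes after Grimme leads to a barrier in free energy (low modes after Grimme, 1 atm) above the separated molecules at ωB97M-V/def2-TZVP//B3LYP-D3(BJ)/def2-SVP in the gas phase that comes to 14.3 kcal/mol. Changing the standard state as well leaves a barrier in free energy (low modes after Grimme, 1 M) above the separated molecules at ωB97M-V/def2-TZVP//B3LYP-D3(BJ)/def2-SVP in the gas phase that comes to 12.4 kcal/mol.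

The starting point of the count is a further choice. With the other starting point the step has a barrier in electronic energy above the complex of the two partners at ωB97M-V/def2-TZVP//B3LYP-D3(BJ)/def2-SVP in the gas phase that comes to 6.3 kcal/mol, and beside it a barrier in free energy (low modes after Grimme, 1 M) above the complex of the two partners at ωB97M-V/def2-TZVP//B3LYP-D3(BJ)/def2-SVP in the gas phase that comes to 8.3 kcal/mol. At the level of the geometry, counted from the complex of the two partners the barrier in electronic energy at B3LYP-D3(BJ)/def2-SVP in the gas phase is 8.4 kcal/mol higher than counted from the separated molecules. One caution: in a basis of this size each partner borrows the other's basis functions once the two are close, which lowers the complex and the transition state by a few kcal/mol against the separated molecules (basis-set superposition).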